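Start with the groups next to the metal, with the whole step laid out here: `[Rh+2:1]<-1<-2<-3<-4(<-[c]5([c]1(C)[c]4(C)[c-]2(C)[c]35C)C)(<-[n:2]1c2c(c(nc1-c1cccc([cH:3]1)OC)O)n(nc2C)C)[O:4]C(C)=[O:5]>>[Rh+2:1]<-1<-2<-3<-4<-5([c:3]6c(cccc6-c6[n:2]1c1c(c(O)n6)n(C)nc1C)OC)(<-[c-]1(C)[c]2([c]5([c]4([c]31C)C)C)C)<-[O:4]=C([OH:5])C`. At the start Rh1 holds pentamethylcyclopentadienyl and acetate. N2 also sits on Rh1, and it is a ring nitrogen of a fused pyrazolopyrimidine that carries a hydroxy group on its pyrimidine part and methyl groups on a carbon and a nitrogen of its pyrazole part. The source of both geometries and energies is the neural network potential OrbMol v2. Arrows mark atoms through which ligands lend electrons to the metal, and arrows from neighbouring carbons stand together for one side-on hold. The step is a carbon-hydrogen cleavage at rhodium in which a bound carboxylate takes the hydrogen. By the drawing, Rh1-C3 and H3-O5 form, and C3-H3 breaks. C3 belongs to the methoxyphenyl ring attached to the carbon beside N2, and it sits between the carbon joined to that ring system and the carbon bearing the methoxy group. At the start C3 is within reach of Rh1, a contact that is not drawn. In the end drawing, the acetate has become acetic acid, with O4 as its carbonyl oxygen on Rh1 and O5 as its hydroxy oxygen.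

The drawing leaves the geometry open, so here are my questions. How does the metal approach C3? Rh1-C3 is 2.52 Å at the outset, 2.20 Å at the top and 2.04 Å at the finish. Where is H3 along the way? At the outset C3-H3 is 1.09 Å, at the top 1.28 Å, and H3-O5 is 1.36 Å at the top and 0.99 Å at the finish. Does H3 travel in line between C3 and O5? The angle C3-H3-O5 is 170° at the top. What happens to the contact between O4 and the metal? Rh1-O4 passes from 2.05 Å through 2.10 Å at the top to 2.17 Å. What do the angles around Rh1 look like? The angle N2-Rh1-C3 runs from 76° at the top to 78° at the finish, and the angle O4-Rh1-C3 is 98° at the top.

Now some bookkeeping before the energies. The start is the form with one arm of the carboxylate free, and the cost of reaching it from the chelate is not counted. The whole is a cation with one charge, treated without a counterion. OrbMol v2 approximates ωB97M-V/def2-TZVPD; a small network taught at this level on similar steps corrected the electronic energies. The electronic energies contain no zero-point energy, while a hydrogen moves in this step. The zero is the first minimum, in gas-phase electronic energy. What does moving H3 from C3 to O5 cost? The path passes over a saddle point 4.4 kcal/mol above the start. The path was followed from one initial conformer. And where does the path end up? Counted from the start, the final form is 10.6 kcal/mol lower, leaving an activation barrier of 15.0 kcal/mol for the way back.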